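What happens, bond by bond, when these two molecules meet: `C[C:2](C)=[N+:5]=[N-:8].C[C:3]#[C:6]C(F)F>>C[C:2]1(C)[N:5]=[N:8][C:6](C(F)F)=[C:3]1C`?

Start with what the drawing shows. C2 carries two methyl groups and is joined to N5, and N5 is joined to the terminal atom N8. C3 carries one methyl group, and its neighbour C6 carries the difluoromethyl group. Partner A is `C[C:2](C)=[N+:5]=[N-:8]`, which bears C2, N5 and N8, and partner B is `C[C:3]#[C:6]C(F)F`, which bears C3 and C6. The step drawn here, read from left to right, is a 1,3-dipolar cycloaddition of a diazo compound to an alkyne.

Now read off what has to change. C2-C3 and N8-C6 form, and the drawing shows no bond that breaks. The product is a ring of five atoms. C2-N5 is a double bond in partner A and a single bond in the product. C3-C6 is a triple bond in partner B and a double bond in the product.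

What could one foresee from these structures alone? One would expect C2, with its two methyl groups, to be the nucleophilic end of partner A. The forecaster reasoned that the difluoromethyl group on C6 should make C3 the electrophilic site of partner B. It concluded that C2 should reach for C3 while N8 should trail in reaching C6. The forecaster expected C2-C3 to be further along than N8-C6 at the transition state, with a clearly longer distance left for N8-C6. The forecaster reasoned that partner A should be reactive and partner B only weakly activated, and it judged the barrier from those two points.

Let us go to the saddle point and look at its distances. The optimised structure has 2.32 Å for C2-C3 and 2.30 Å for N8-C6 at the transition state. For scale, the finished ring has a C2-C3 distance of 1.51 Å at the product end of the path and an N8-C6 distance of 1.43 Å. The blind forecast of 2.25 Å for C2-C3 at the transition state turned out 0.07 Å too short, which counts as a hit. As for the nitrogen end of the ring, the forecast of 2.65 Å for N8-C6 turned out 0.35 Å too long.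

How far have the new bonds come at this point? Charges are IAO charges and bond orders are Wiberg bond orders in the IAO basis, at B3LYP-D3(BJ)/def2-SVP. The bond order of C2-C3 at the transition state, 0.27, and that of N8-C6, 0.23, are about the same, and the two forming bonds have made 24% of their change in bond order on average at the transition state. The blind forecast that C2-C3 would be further along than N8-C6 at the transition state stays open: the calculation does not settle it. The bonds already present in the partners show C2-N5 with a bond order of 1.29 at the transition state, C3-C6 with a bond order of 2.50 and N5-N8 with a bond order of 2.28. This is an early transition state, and the path has a single stage.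

Which pair of frontier orbitals is the closer one? The gap from the HOMO of partner A to the LUMO of partner B at B3LYP-D3(BJ)/def2-SVP, 5.6 eV, is smaller than the gap from the HOMO of partner B to the LUMO of partner A at B3LYP-D3(BJ)/def2-SVP, 6.8 eV.

That leaves the height of the step. Energies are given in electronic energy at ωB97M-V/def2-TZVP//B3LYP-D3(BJ)/def2-SVP in the gas phase and a barrier is counted from the complex of the two partners, unless something else is named. The calculation gives a barrier of 16.0 kcal/mol at ωB97M-V/def2-TZVP//B3LYP-D3(BJ)/def2-SVP in the gas phase, in electronic energy, above the complex of the two partners. The blind forecast of 18.0 kcal/mol for the barrier in electronic energy above the complex of the two partners at ωB97M-V/def2-TZVP//B3LYP-D3(BJ)/def2-SVP in the gas phase turned out 2.0 kcal/mol too high, which counts as a hit. And where does the step end? The path closes with a -57.5 kcal/mol reaction energy at ωB97M-V/def2-TZVP//B3LYP-D3(BJ)/def2-SVP in the gas phase, in electronic energy, between the minima at the two ends of the path.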